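`CC[C:8]#[N+:9][O-:7].N#C/[CH:1]=[CH:6]/Cl`

Note to self, reading off the drawing. The ethyl group sits on C8, the carbon end of the three-atom chain C8, N9, O7 in `CC[C:8]#[N+:9][O-:7]`. C8 is triply bonded to N9, N9 carries the formal plus charge, and O7, singly bonded to N9, carries the formal minus charge. Nothing else is attached to that chain. The partner is `N#C/[CH:1]=[CH:6]/Cl`, a carbon-carbon double bond with one hydrogen and one substituent on each end. C1 bears the cyano group through its carbon, C6 bears the chlorine directly, and the two groups are drawn (E) across the double bond. To keep the atom numbers straight, the whole labelled reaction is `CC[C:8]#[N+:9][O-:7].N#C/[CH:1]=[CH:6]/Cl>>CC[C:8]1=[N:9][O:7][C@@H:6](Cl)[C@@H:1]1C#N`.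

Now what happens at those atoms. The two ends of the chain each take one carbon of the double bond: C8-C1 forms, O7-C6 forms, C1-C6 drops to a single bond, and C8-N9 drops from a triple to a double bond. At the transition state the reacting atoms form a ring of five atoms. The formal charges on N9 and O7 are gone in the drawn product.

The product is `CC[C:8]1=[N:9][O:7][C@@H:6](Cl)[C@@H:1]1C#N`, a five-membered ring that runs C8, N9, O7, C6, C1 and back to C8. C8 is double-bonded to N9 in the ring, and the ethyl group stays on C8. The chlorine stays on C6, so C6 now carries both the ring oxygen O7 and the chlorine. The cyano group stays on C1, so the cyano and ethyl groups end up on neighbouring ring carbons. C1 and C6 each keep one hydrogen, and both are drawn as stereocentres.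

For this reaction's class there is a card, counted over 33 reactions that we computed ourselves; as drawn, each is a 1,3-dipolar cycloaddition of a nitrile oxide to an alkene, and each has a path that joins its two ends; all of them pair a nitrile oxide with an (E)-1,2-disubstituted alkene, and vary in the group on the nitrile oxide's carbon and in the (E) group on the beta carbon of the unsaturated nitrile. At ωB97M-V/def2-TZVP//B3LYP-D3(BJ)/def2-SVP in the gas phase, all energies are electronic; a barrier counts from the separated molecules. The card's median barrier is 14.0 kcal/mol, and eight of ten of its barriers lie between 10.8 kcal/mol and 21.3 kcal/mol. With each member left out in turn, the median of the others misses its barrier by 4.5 kcal/mol on the mean and comes within two kcal/mol for 9% of them. Left out in its turn, this reaction is given 15.1 kcal/mol. The barrier from the calculation itself is 11.9 kcal/mol. That lies inside the span of the card's middle eight tenths. The estimate came out 3.2 kcal/mol too high, a miss smaller than the card's mean error of 4.5 kcal/mol. At the saddle point, for C8-C1 the card's middle eight tenths run from 2.04 Å to 2.20 Å, the card's estimate is 2.13 Å, the calculated length 2.19 Å; for O7-C6 the card's middle eight tenths run from 2.25 Å to 2.45 Å, the card's estimate is 2.32 Å, the calculated length 2.18 Å. The saddle point is early, judged by how far the bond changes have come.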